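In `C[Si](C)(C)[C:8]1=[C:1](Cl)[CH2:6][O:9][C:3](=O)[CH2:4]1>>C[Si](C)(C)[C:8]([C:1](Cl)=[CH2:6])=[CH2:4].O=[C:3]=[O:9]`, which bonds have to be broken and which have to be made? C4-C3 and C6-O9 break. No bond forms between atoms that are apart in the reactant. What is made comes from bonds already present: C4-C8 rises to a double bond, C1-C6 rises to a double bond, O9-C3 rises to a double bond, and C8-C1 drops to a single bond.

As drawn, from left to right, this step is a retro-hetero-Diels-Alder loss of carbon dioxide from a 3,6-dihydro-2-pyranone to a diene.

What is the reactant? It is one neutral molecule built on a six-membered ring that runs C8, C1, C6, O9, C3, C4 and back to C8. The ring holds one carbon-carbon double bond, C8-C1. C3 is a carbonyl carbon, bonded to the ring oxygen O9 and to an exocyclic oxygen that stays double-bonded to it throughout.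

What sits at the reacting atoms? C8 bears a trimethylsilyl group and no hydrogen. C1 bears a chlorine atom and no hydrogen. C6 and C4 are methylene carbons, each with two hydrogens: C6 stands between C1 and O9, and C4 stands between C3 and C8.

Which atoms part company? Cutting C4-C3 and C6-O9 divides the ring into two pieces: the four carbons C4, C8, C1 and C6 on one side, and C3 and O9 with the exocyclic oxygen on the other.

What is new at the end? There are two molecules: carbon dioxide, with C3 now double-bonded to O9, and an open-chain diene with methylene ends at C4 and C6, the trimethylsilyl group on C8 and chlorine on C1.

Both barriers are electronic energies in the gas phase, counted from the reactant at its lowest located minimum, on geometries from B3LYP-D3(BJ)/def2-SVP. From M06-2X/def2-TZVP to ωB97M-V/def2-TZVP this step's barrier goes from 49.0 kcal/mol to 47.1 kcal/mol: by -1.9 kcal/mol. Its class, 476 steps computed alike, has a median of -1.4 kcal/mol for that change, with eight of ten from -1.8 kcal/mol to -0.9 kcal/mol: this step lies under the lower end of that span. A next step of this class computed alike: its barrier at M06-2X/def2-TZVP plus the class's median, give or take 0.5 kcal/mol, is what to expect at ωB97M-V/def2-TZVP: it held in eight of ten or more of these steps. For this step too the sum came within the allowance: 47.6 kcal/mol, 0.5 kcal/mol from its barrier at ωB97M-V/def2-TZVP.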